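Read the step as drawn, and begin with the groups that sit on or next to the reacting atoms: `Fc1cccc([C@:1]23O[C@H:9]([CH:8]=[CH:4]2)[C:6](C(F)(F)F)=[C:3]3C(F)(F)F)c1>>Fc1cccc(-[c:1]2o[cH:9][c:6](C(F)(F)F)[c:3]2C(F)(F)F)c1.[CH:4]#[CH:8]`. As drawn, from left to right, this step is a retro-Diels-Alder loss of an alkyne from a 7-oxanorbornadiene to a furan.

What do you find at C1? A fluorophenyl ring, with its fluorine meta to the point of attachment, and beside it three further bonds: to the bridging oxygen, to C3 and to C4. And at the other bridgehead? C9 carries one hydrogen and is joined to the same oxygen, to C6 and to C8. Next to these bridgeheads stand C3 and C6, each with a trifluoromethyl group, and a double bond joins the two. C4 and C8 each carry one hydrogen and share the other double bond of the reactant. The reactant holds a six-membered carbon ring, bridged by its oxygen.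

What stands on the product side? You get two molecules. One is the furan `Fc1cccc(-[c:1]2o[cH:9][c:6](C(F)(F)F)[c:3]2C(F)(F)F)c1`, with the fluorophenyl ring on C1, hydrogen on C9, and the trifluoromethyl groups on C3 and C6. The other is the alkyne `[CH:4]#[CH:8]`, built from C4 and C8 with their hydrogens.

Which bonds are gone? C1-C4 and C9-C8 break. Which are new? Among atoms that were apart in the reactant, you find no new bond. C8-C4, a double bond in the reactant, is a triple bond in the alkyne. Draw the furan with alternating bonds and C1-C3 rises to a double bond, C6-C9 rises to a double bond, and C3-C6 drops to a single bond.

Electronic energies in the gas phase are used throughout; only the level of the energy changes: the geometries are those of B3LYP-D3(BJ)/def2-SVP; a reaction energy is the difference between the separate, relaxed molecules of the two sides. This step's reaction energy reads 12.1 kcal/mol at B3LYP-D3(BJ)/def2-SVP and 7.3 kcal/mol at B3LYP-D3(BJ)/def2-TZVP, a shift of -4.8 kcal/mol. Among the 242 steps counted for this class, the shift has its median at -4.5 kcal/mol; -6.1 kcal/mol to -3.8 kcal/mol holds eight of ten; this step is among those counted and lies inside that span. For a further step in this class, its reaction energy at B3LYP-D3(BJ)/def2-SVP less 4.5 kcal/mol stands for the one at B3LYP-D3(BJ)/def2-TZVP, usually to within 1.6 kcal/mol (how far the span above reaches from its median); the margin tells how well the one level can stand in for the other in this class, not how accurate either is. Worked on this step, 12.1 kcal/mol less 4.5 kcal/mol makes 7.6 kcal/mol, against 7.3 kcal/mol at B3LYP-D3(BJ)/def2-TZVP; 0.3 kcal/mol apart, inside the margin.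

How often such an estimate holds was counted on some computed cases of the class; for further cases it may hold less often.

On the same geometries the more reliable ωB97M-V/def2-TZVP gives this step a reaction energy of +14.6 kcal/mol.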